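Which bonds have to be made and broken, by atom label, in the step `C[C:7](=[O:2])[N-:1][N+:9]#[C:6]c1ccoc1>>C[c:7]1[o:2][c:6](-c2ccoc2)[n:9][n:1]1`? As drawn, from left to right, this step is a ring closure of an N-acyl nitrile imine to a 1,3,4-oxadiazole. C6-O2 forms, and the drawing breaks no bond. In the same step C7-O2 drops to a single bond, N1-C7 rises to a double bond, and C6-N9 drops from the triple bond of the reactant to a double bond. The reactant is an open chain at its reacting atoms: C7 carries a methyl group and a double bond to O2, N1 holds the formal negative charge, N9 holds the formal positive charge, and C6 carries a furan ring through a ring carbon that is not next to the ring oxygen. The product is a five-membered ring of O2, C6, N9, N1 and C7, in which the two nitrogens are adjacent and O2 stands between the two carbons. N1 and N9 carry no formal charge there. C6 has O2, N9 and the furan carbon as neighbours, and C7 has O2, N1 and the methyl carbon. The geometries are those optimised in the gas phase, and a solvent model enters by single-point energies on them; every barrier is taken from the reactant at its lowest located minimum; the barriers told here are electronic energies, all at B3LYP-D3(BJ)/def2-SVP. In the gas phase this step's barrier is 6.3 kcal/mol; in a conductor-like polarizable continuum model of acetonitrile it is 6.9 kcal/mol; the shift with the change of medium is +0.6 kcal/mol. Across the 134 steps counted in this class, the median shift of the barrier is +1.5 kcal/mol; eight of ten lie between +0.6 kcal/mol and +1.9 kcal/mol; this step, itself counted, lies at the lower edge of that span. With a further step of the class in view, the class's rule gives that step's barrier in the conductor-like model of acetonitrile as the one in the gas phase plus 1.5 kcal/mol, the margin being 0.9 kcal/mol, the span's greatest distance from the median; the margin is on the shift alone, not on how true the continuum model is; with 0.9 kcal/mol of margin on 1.5 kcal/mol, eight cases of ten share the sign of the shift, while its size runs from +0.6 kcal/mol to +1.9 kcal/mol. With this step's own numbers the rule reads 6.3 kcal/mol plus 1.5 kcal/mol, or 7.8 kcal/mol; computed in the conductor-like model of acetonitrile, the barrier is 6.9 kcal/mol; the gap, 0.9 kcal/mol, lies inside the margin; with nothing added the gap would be 0.6 kcal/mol: on this step the rule does worse than leaving the barrier as it is.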